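Notes to self, starting from the drawing: `C/[CH:4]=[CH:1]/[CH2:6][CH2:5]/[CH:3]=[CH:2]/c1cc(F)cc(F)c1>>C[C@@H:4]([CH:1]=[CH2:6])[C@H:2](c1cc(F)cc(F)c1)[CH:3]=[CH2:5]`. C2 carries the difluorophenyl group directly, so the aryl ring sits on one end of the C3-C2 double bond. C4 carries the methyl group, on one end of the C4-C1 double bond. Between the two alkenes run the methylene carbons C6 and C5, joined to each other, with C6 attached to C1 and C5 attached to C3.

The changes can be read off as well. C4-C2 forms and C6-C5 breaks. C1-C6 rises to a double bond, C5-C3 rises to a double bond, C4-C1 drops to a single bond and C3-C2 drops to a single bond. That leaves C4 and C2 bonded to each other, each bearing a vinyl group, with the methyl group still on C4 and the aryl ring still on C2. As drawn, from left to right, this step is a Cope rearrangement. At the transition state the reacting atoms form a ring of six atoms, and in the calculation that ring is a boat.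

From the structures alone, what should happen? The forecaster reasoned that the aryl group would lower the barrier and that the boat would offset part of this. It settled on a single figure for the barrier. The forecaster reasoned that the aryl group would stabilize radical-like character at C2. It expected C6-C5 to change before C4-C2 for that reason. The forecaster expected a central transition state since the step should be nearly thermoneutral. It also expected a single stage with no intermediate.

Conventions for the rest of these notes: the setting, unless another is named: electronic energy, B3LYP-D3(BJ)/def2-SVP, the gas phase, with a barrier measured from the minimum at the reactant end of the path. Also, the charges are IAO charges and the bond orders are of Wiberg's kind, in the IAO basis.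

The atoms to watch are C4, C2, C6 and C5. At 3% of the stretch of the path in which the bonds change, the electronic energy at B3LYP-D3(BJ)/def2-SVP in the gas phase is 16.5 kcal/mol above the minimum at the reactant end of the path, with C4-C2 at 2.72 Å (bond order 0.03), C6-C5 at 1.72 Å (0.89).

Where does the transition state lie? The transition state is reached at 52% of the stretch of the path in which the bonds change. Back to C4-C2 and C6-C5 at that spot. At 52% of the stretch of the path in which the bonds change, the electronic energy at B3LYP-D3(BJ)/def2-SVP in the gas phase is 39.1 kcal/mol above the minimum at the reactant end of the path, with C4-C2 at 2.34 Å (bond order 0.34), C6-C5 at 2.43 Å (0.27). As for position, the blind forecast that the transition state would be central holds: early or late is judged here by the bond orders: on average the two forming and breaking bonds have come 54% of their way at the transition state (early under 40%, late over 60%), which makes it central; the place on the way, in per cent of the stretch, is a second measure.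

Do C6-C5 and C4-C2 change together or one after the other? The blind forecast that C6-C5 would change before C4-C2 along the path holds: along the path C6-C5 changes before C4-C2. Bond by bond, C6-C5 has made half of its change by 36% of the stretch of the path in which the bonds change, and C4-C2 has made half of its change by 62% of that stretch. The blind forecast that the path would run in one stage holds: the path has a single stage.

Now the height of the climb. The calculation gives a 47.1 kcal/mol barrier above the minimum at the reactant end of the path, in electronic energy at ωB97M-V/def2-TZVP//B3LYP-D3(BJ)/def2-SVP in the gas phase. The geometry's own level has a 39.1 kcal/mol barrier above the minimum at the reactant end of the path, in electronic energy at B3LYP-D3(BJ)/def2-SVP in the gas phase. The blind forecast of 31.0 kcal/mol for the barrier in electronic energy above the minimum at the reactant end of the path at B3LYP-D3(BJ)/def2-SVP in the gas phase was 8.1 kcal/mol too low.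

Past the top, the path goes on beyond the point at 52% of the stretch of the path in which the bonds change: the energy there is still 31.2 kcal/mol above the minimum at the product end of the path. The step as a whole comes to a 7.9 kcal/mol reaction energy between the minima at the two ends of the path, in electronic energy at B3LYP-D3(BJ)/def2-SVP in the gas phase. At this level and between these minima, the step is more uphill than the nearly thermoneutral one that the forecaster expected.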